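Start with the drawing: `C[C:3](C)(O)[C:7](=[O:9])[C:8](=O)O>>[O+:9]#[C-:7].C[C:3](C)(O)[C:8](=O)O`. C3 carries two methyl groups and a hydroxyl group. C7 is the ketone carbon, with O9 on it, and it stands in the chain between C3 and C8. C8 is the carbon of the carboxylic acid group.

On the product side, C7 and O9 have left as a two-atom molecule, drawn with a triple bond and a formal charge on each atom. The remaining molecule is the acid, with C3 bonded directly to C8. Reading the bonds: C3-C7 breaks, C8-C7 breaks and C3-C8 forms, all in the same step. So one carbon comes out of the chain and its two neighbours close the gap. At the saddle point, three of the four labelled atoms form a ring, and a bond that changes lies outside it.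

The saddle point and the minima on both sides were optimised at B3LYP-D3(BJ)/def2-SVP. Every other level here is a single point on those structures. Open questions for later me: how high is this saddle point, how far does that number differ from level to level, and what sign does the reaction energy take at each one?

For the record, the level is B3LYP-D3(BJ)/def2-SVP in the gas phase and the energies are given in electronic energy, unless something else is named; a barrier is counted from the minimum at the reactant end of the path.

The barrier comes up for me in this order of levels. Start from a barrier in electronic energy above the minimum at the reactant end of the path at B3LYP-D3(BJ)/def2-SVP in the gas phase that comes to 60.3 kcal/mol. Next comes a barrier in electronic energy above the minimum at the reactant end of the path at B3LYP/def2-SVP//B3LYP-D3(BJ)/def2-SVP in the gas phase that comes to 61.7 kcal/mol. The calculation then has a barrier in electronic energy above the minimum at the reactant end of the path at M06-2X/def2-TZVP//B3LYP-D3(BJ)/def2-SVP in the gas phase that comes to 63.8 kcal/mol. The last one to note is a barrier in electronic energy above the minimum at the reactant end of the path at ωB97M-V/def2-TZVP//B3LYP-D3(BJ)/def2-SVP in the gas phase that comes to 65.7 kcal/mol.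

Now the reaction energies, in the same order. I note down a 0.6 kcal/mol reaction energy in electronic energy between the minima at the two ends of the path at B3LYP-D3(BJ)/def2-SVP in the gas phase. Beside it stands a 0.1 kcal/mol reaction energy in electronic energy between the minima at the two ends of the path at B3LYP/def2-SVP//B3LYP-D3(BJ)/def2-SVP in the gas phase. Then comes a -4.8 kcal/mol reaction energy in electronic energy between the minima at the two ends of the path at M06-2X/def2-TZVP//B3LYP-D3(BJ)/def2-SVP in the gas phase. The last entry is a -4.9 kcal/mol reaction energy in electronic energy between the minima at the two ends of the path at ωB97M-V/def2-TZVP//B3LYP-D3(BJ)/def2-SVP in the gas phase.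

Now the shifts of the barrier, measured against the level where the geometry was found, and again in the same order. At B3LYP-D3(BJ)/def2-SVP, in electronic energy, the D3(BJ) dispersion term lowers the barrier, counted from the minimum at the reactant end of the path, by 1.4 kcal/mol. Next, in electronic energy in the gas phase, the change from B3LYP-D3(BJ)/def2-SVP to M06-2X/def2-TZVP//B3LYP-D3(BJ)/def2-SVP raises the barrier, counted from the minimum at the reactant end of the path, by 3.4 kcal/mol. And for the remaining level, in electronic energy in the gas phase, the change from B3LYP-D3(BJ)/def2-SVP to ωB97M-V/def2-TZVP//B3LYP-D3(BJ)/def2-SVP raises the barrier, counted from the minimum at the reactant end of the path, by 5.4 kcal/mol.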